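In `[CH3:4][OH:8].COC[C:3](c1ccccc1)=[O:7]>>[CH2:4]=[O:8].COC[C@@H:3](c1ccccc1)[OH:7]`, C3 carries a phenyl ring and a methoxymethyl group beside its double bond to O7. The small partner on the left is a one-carbon alcohol: C4 holds H4 and two further hydrogens, and O8 holds H8. On the right, C3 holds the former H4, O7 holds the former H8, and the small partner has become `C=O`.

Which bonds change? H4-C3 and H8-O7 form, while H4-C4 and O8-H8 break. C4-O8 rises to a double bond, and C3-O7 drops to a single bond. The step drawn here, read from left to right, is an uncatalysed transfer of two hydrogens from an alcohol to a carbonyl group.

On which structures do the energies rest? The saddle point and the minima on both sides were optimised at B3LYP-D3(BJ)/def2-SVP in the gas phase. Every other level named below is a single point on those geometries. Two questions are open: how high is the barrier at the geometry's own level, and what number does each other level give?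

The first question comes with a convention: unless something else is named, an energy here is an electronic energy at B3LYP-D3(BJ)/def2-SVP in the gas phase and a barrier is counted from the separated molecules. The saddle point of this step lies at a 22.6 kcal/mol barrier at B3LYP-D3(BJ)/def2-SVP in the gas phase, in electronic energy, above the separated molecules. For the step from left to right, the calculation finds an 8.5 kcal/mol reaction energy at B3LYP-D3(BJ)/def2-SVP in the gas phase, in electronic energy, between the separate, relaxed molecules of the two sides.

What does B3LYP/def2-SVP give? Its single point on the saddle point yields a 26.7 kcal/mol barrier at B3LYP/def2-SVP//B3LYP-D3(BJ)/def2-SVP in the gas phase, in electronic energy, above the separated molecules. For the two sides of the step, this level yields an 8.6 kcal/mol reaction energy at B3LYP/def2-SVP//B3LYP-D3(BJ)/def2-SVP in the gas phase, in electronic energy, between the separate, relaxed molecules of the two sides. As for the shift, set against B3LYP-D3(BJ)/def2-SVP, B3LYP/def2-SVP//B3LYP-D3(BJ)/def2-SVP raises the barrier, counted from the separated molecules, by 4.1 kcal/mol; both barriers are in electronic energy in the gas phase.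

A different functional on the same basis set comes next, so what does PBE0-D3(BJ)/def2-SVP give? The saddle point now carries a 20.3 kcal/mol barrier at PBE0-D3(BJ)/def2-SVP//B3LYP-D3(BJ)/def2-SVP in the gas phase, in electronic energy, above the separated molecules. Between the two sides stands an 8.3 kcal/mol reaction energy at PBE0-D3(BJ)/def2-SVP//B3LYP-D3(BJ)/def2-SVP in the gas phase, in electronic energy, between the separate, relaxed molecules of the two sides. Measured from the starting level, set against B3LYP-D3(BJ)/def2-SVP, PBE0-D3(BJ)/def2-SVP//B3LYP-D3(BJ)/def2-SVP lowers the barrier, counted from the separated molecules, by 2.3 kcal/mol; both barriers are in electronic energy in the gas phase.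

The basis set stays in place once again for ωB97X-D/def2-SVP, and what number belongs to it? Its single point brings a 26.4 kcal/mol barrier at ωB97X-D/def2-SVP//B3LYP-D3(BJ)/def2-SVP in the gas phase, in electronic energy, above the separated molecules. The two sides are separated by a 7.7 kcal/mol reaction energy at ωB97X-D/def2-SVP//B3LYP-D3(BJ)/def2-SVP in the gas phase, in electronic energy, between the separate, relaxed molecules of the two sides. For this pair of numbers, set against B3LYP-D3(BJ)/def2-SVP, ωB97X-D/def2-SVP//B3LYP-D3(BJ)/def2-SVP raises the barrier, counted from the separated molecules, by 3.8 kcal/mol; both barriers are in electronic energy in the gas phase.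

One level remains that differs from the geometry's own in both functional and basis set, so what does M06-2X/def2-TZVP give for this saddle point? The calculation arrives at a 30.3 kcal/mol barrier at M06-2X/def2-TZVP//B3LYP-D3(BJ)/def2-SVP in the gas phase, in electronic energy, above the separated molecules. The two sides of the step stand at a 7.6 kcal/mol reaction energy at M06-2X/def2-TZVP//B3LYP-D3(BJ)/def2-SVP in the gas phase, in electronic energy, between the separate, relaxed molecules of the two sides. The last shift completes the series: set against B3LYP-D3(BJ)/def2-SVP, M06-2X/def2-TZVP//B3LYP-D3(BJ)/def2-SVP raises the barrier, counted from the separated molecules, by 7.7 kcal/mol; both barriers are in electronic energy in the gas phase.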